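What sits around the reacting atoms in `CCC[C:7]1([C:3](=O)[N:9]=[N+:5]=[N-:1])CC1`? The drawn reactant holds a three-membered carbon ring. C7 is the ring atom that carries a propyl chain and the carbonyl carbon C3. C3 is joined through N9 to the azide chain, which N5 and N1 complete. The whole step as drawn is `CCC[C:7]1([C:3](=O)[N:9]=[N+:5]=[N-:1])CC1>>CCC[C:7]1([N:9]=[C:3]=O)CC1.[N:5]#[N:1]`.

The step drawn here, read from left to right, is a Curtius rearrangement.

What has to change? C7-N9 forms, while C7-C3 and N9-N5 break. C3-N9 rises to a double bond and N5-N1 to a triple bond, and N5 and N1 leave as dinitrogen.

The forecaster reasoned that C7 would bear some cationic character at the transition state. It argued that the ring bonds and the tertiary centre would stabilise that character, but it was mistaken about the ring bonds, which stabilise positive charge on a carbon attached to a cyclopropane, not on a ring carbon such as C7. On that premise, the forecaster expected the barrier to be lowered somewhat. It pictured C7-C3 stretched past a normal single bond yet uncleaved and C7-N9 partly formed. The forecaster reasoned that bond order is gained steeply only near the final length. It concluded that the breaking C7-C3 bond should be further along than the forming C7-N9 bond.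

What does the saddle point look like, then? The optimised structure has lengths of 2.17 Å for C7-N9 and 1.57 Å for C7-C3 and 1.79 Å for N9-N5 at the transition state. Where did these distances start? The reactant end of the path has a C7-C3 distance of 1.49 Å at the reactant end of the path and an N9-N5 distance of 1.24 Å.

The blind forecast of 1.95 Å for C7-N9 at the transition state was 0.22 Å too short. The forecast of 1.90 Å for C7-C3 was 0.33 Å too long.

Lengths alone leave open how far each bond has come, so a second measure is needed. Bond orders are Wiberg bond orders in the IAO basis and charges are IAO charges, at B3LYP-D3(BJ)/def2-SVP. C7-N9 has made 16% of its change in bond order at the transition state; C7-C3 has made 22% of its change in bond order; N9-N5 has made 66% of its change in bond order. The blind forecast that C7-C3 would be further along than C7-N9 at the transition state has the numbers leaning in its favour: they put C7-C3 ahead, though not by enough on every measure for a firm call.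

Where on the path does this point lie? The saddle point is early, and on average the three forming and breaking bonds stand at 35% of their change in bond order at the transition state.

Is there a hidden intermediate to worry about? The path has a single stage. And the sequence of events along it? Along the path N9-N5 changes before C7-N9, and along the path C7-C3 lags behind N9-N5. The remaining pair needs its own answer: along the path C7-C3 and C7-N9 change together.

Which motion carries the system across the saddle? The calculation has a single imaginary frequency of 553i cm-1, and N9-N5 makes up 71% of the stretching of the three forming and breaking bonds in the imaginary mode.

Only now can the height be asked for. The level is ωB97M-V/def2-TZVP//B3LYP-D3(BJ)/def2-SVP in the gas phase and the energies are given in electronic energy, unless something else is named; a barrier is counted from the reactant at its lowest located minimum. The climb comes out as a barrier in electronic energy above the reactant at its lowest located minimum at ωB97M-V/def2-TZVP//B3LYP-D3(BJ)/def2-SVP in the gas phase that comes to 30.7 kcal/mol. The blind forecast of 27.0 kcal/mol for the barrier in electronic energy above the reactant at its lowest located minimum at ωB97M-V/def2-TZVP//B3LYP-D3(BJ)/def2-SVP in the gas phase was 3.7 kcal/mol too low.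

And where does the step end? Its last figure is a reaction energy in electronic energy between the separate, relaxed molecules of the two sides at ωB97M-V/def2-TZVP//B3LYP-D3(BJ)/def2-SVP in the gas phase that comes to -50.4 kcal/mol.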